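Begin at the reactant end, with the two partners drawn side by side and every bond as the drawing has it. The reaction, with labels on the reacting atoms, is `[CH:3]#[N+:2][CH2-:1].C[C:9]#[C:4]C1CCCC1>>C[C:9]1=[C:4](C2CCCC2)[CH2:1][N:2]=[CH:3]1`. The first partner, `[CH:3]#[N+:2][CH2-:1]`, is a chain of three heavy atoms: C3 carries one hydrogen and is triple-bonded to N2, N2 carries the formal plus charge, and C1 is a methylene end with the formal minus charge. The second partner, `C[C:9]#[C:4]C1CCCC1`, is an alkyne with a substituent on each end: C9 bears a methyl group, C4 bears a cyclopentyl ring, and C9-C4 is the triple bond between them.

As drawn, from left to right, this step is a 1,3-dipolar cycloaddition of a nitrile ylide to an alkyne.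

Read the two sides of the arrow against each other and the bookkeeping is plain. Two bonds form, C3-C9 and C1-C4, and they tie the ends of the three-atom chain to the two alkyne carbons. On the right of the arrow, C9-C4 is drawn as a double bond, and N2-C3 has likewise dropped from a triple to a double bond. The drawn product has a new five-membered ring with one nitrogen and four carbons in it. The methyl group and the cyclopentyl ring stay on neighbouring ring carbons, C9 and C4.

A synthetic chemist wants three answers from the calculation: where the transition state lies, how high the barrier is, and how far the new bonds have come there. Two conventions come in here. Energies are given in electronic energy at B3LYP-D3(BJ)/def2-SVP in the gas phase and a barrier is counted from the complex of the two partners, unless something else is named. The bond orders are of Wiberg's kind, in the IAO basis.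

Where does the transition state lie? The transition state comes at 26% of the stretch of the path in which the bonds change. Look at the distance between C3 and C9 and between C1 and C4: at 26% of the stretch of the path in which the bonds change, the electronic energy at B3LYP-D3(BJ)/def2-SVP in the gas phase is 13.6 kcal/mol above the complex of the two partners, with C3-C9 at 2.47 Å (bond order 0.21), C1-C4 at 2.42 Å (0.22).

How high is the climb? It comes out as a barrier that comes to 13.6 kcal/mol above the complex of the two partners, in electronic energy at B3LYP-D3(BJ)/def2-SVP in the gas phase, and right beside it is a barrier that comes to 14.9 kcal/mol above the complex of the two partners, in electronic energy at ωB97M-V/def2-TZVP//B3LYP-D3(BJ)/def2-SVP in the gas phase.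

How far have the two forming bonds come at the transition state? The two forming bonds have made 20% of their change in bond order at the transition state, on average: by that measure (under 40% early, over 60% late) it is early; where it lies on the way, in per cent of the stretch, is another measure. Along the path the bonds change in one stage.

The atoms to look at next are the same four: C3 and C9, C1 and C4. How far apart do these pairs stand at the close of that stretch? At 100% of the stretch of the path in which the bonds change, the electronic energy at B3LYP-D3(BJ)/def2-SVP in the gas phase is 68.4 kcal/mol below the complex of the two partners, with C3-C9 at 1.59 Å (bond order 1.02), C1-C4 at 1.61 Å (0.97). From the point at 100% of that stretch the energy has 15.4 kcal/mol yet to fall to the minimum at the product end of the path. For the whole step, the calculation gives a reaction energy that comes to -83.8 kcal/mol between the minima at the two ends of the path, in electronic energy at B3LYP-D3(BJ)/def2-SVP in the gas phase.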